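Read the structures before anything else: `C[Si](C)(C)[C:4]1=[N:7][C@@H:8](C)[CH2:3]1>>C[Si](C)(C)[C:4](=[CH2:3])/[N:7]=[CH:8]/C`. The reactant holds a ring of four atoms. A trimethylsilyl group sits on C4, a methyl group and a hydrogen sit on C8, and C3 carries two hydrogens. C3-C8 breaks, C3-C4 rises to a double bond, N7-C8 rises to a double bond, and C4-N7 drops to a single bond. The step drawn here, read from left to right, is a four-electron ring opening of a 1-azetine.

That much the drawing settles. What it leaves open is a number: how high is the saddle point between these two structures? And what does anyone mean by that height? Which kind of energy is meant, and from which minimum is it counted?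

Any height needs a stated reference: barriers are counted from the reactant at its lowest located minimum; unless something else is named they are given in electronic energy, in the gas phase, at ωB97M-V/def2-TZVP//B3LYP-D3(BJ)/def2-SVP. On that footing the calculation finds a 34.2 kcal/mol barrier in electronic energy above the reactant at its lowest located minimum at ωB97M-V/def2-TZVP//B3LYP-D3(BJ)/def2-SVP in the gas phase.

Is bare electronic energy enough? The next kind to ask about carries the vibrations at their zero point, and there the step shows a 32.3 kcal/mol barrier in electronic energy with zero-point energy above the reactant at its lowest located minimum at ωB97M-V/def2-TZVP//B3LYP-D3(BJ)/def2-SVP in the gas phase. What of enthalpy? The computed figure is a 32.4 kcal/mol barrier in enthalpy above the reactant at its lowest located minimum at ωB97M-V/def2-TZVP//B3LYP-D3(BJ)/def2-SVP in the gas phase.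

The free energy of activation is the difference in Gibbs free energy between the transition state and the starting minimum, at a stated temperature and standard state.

The harmonic treatment brings a 33.0 kcal/mol barrier in free energy (harmonic, 1 atm) above the reactant at its lowest located minimum at ωB97M-V/def2-TZVP//B3LYP-D3(BJ)/def2-SVP in the gas phase. Measured against the smaller basis alone, going from electronic energy to free energy (harmonic, 1 atm) at B3LYP-D3(BJ)/def2-SVP in the gas phase lowers the barrier, counted from the reactant at its lowest located minimum, by 1.3 kcal/mol. Do the low modes matter? Treating them after Grimme brings a 32.5 kcal/mol barrier in free energy (low modes after Grimme, 1 atm) above the reactant at its lowest located minimum at ωB97M-V/def2-TZVP//B3LYP-D3(BJ)/def2-SVP in the gas phase. And the standard state? The other choice brings a 33.0 kcal/mol barrier in free energy (harmonic, 1 M) above the reactant at its lowest located minimum at ωB97M-V/def2-TZVP//B3LYP-D3(BJ)/def2-SVP in the gas phase and a 32.5 kcal/mol barrier in free energy (low modes after Grimme, 1 M) above the reactant at its lowest located minimum at ωB97M-V/def2-TZVP//B3LYP-D3(BJ)/def2-SVP in the gas phase.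

One question is still open: from where is all this counted? Each barrier so far starts from the reactant at its lowest located minimum. The minimum at the reactant end of the path is a starting point of its own, and from it the calculation has a 34.2 kcal/mol barrier in electronic energy above the minimum at the reactant end of the path at ωB97M-V/def2-TZVP//B3LYP-D3(BJ)/def2-SVP in the gas phase.

Where does the step lead?

The path has a reaction energy in electronic energy between the minima at the two ends of the path at B3LYP-D3(BJ)/def2-SVP in the gas phase that comes to -10.1 kcal/mol.

The step has a reaction energy in electronic energy between the minima at the two ends of the path at ωB97M-V/def2-TZVP//B3LYP-D3(BJ)/def2-SVP in the gas phase that comes to -5.8 kcal/mol.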